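`C[C-:5]([CH:7]=[CH2:3])[N+:2]#[C:1]c1cccc([N+](=O)[O-])c1`

Study notes, one step, read off the drawing. C5 carries the formal negative charge and three groups: a methyl group, the vinyl unit built from C7 and C3, and N2. N2 carries the formal positive charge and is triple-bonded to C1. C1 has one other neighbour, a phenyl ring with a nitro group meta to C1. C3 is the methylene end of the vinyl unit, with two hydrogens, and C7 has one hydrogen. The step as drawn: `C[C-:5]([CH:7]=[CH2:3])[N+:2]#[C:1]c1cccc([N+](=O)[O-])c1>>C[C:5]1=[CH:7][CH2:3][C:1](c2cccc([N+](=O)[O-])c2)=[N:2]1`. The step drawn here, read from left to right, is a 1,5-electrocyclisation of a C-vinyl nitrile ylide.

Now the bookkeeping from the drawing. C1-C3 forms, and that is the one bond the drawing marks as new. The product as drawn holds a five-membered ring with one nitrogen in it, and both formal charges are gone. The ring runs through N2, C5, C7, C3 and C1. C5-C7 rises to a double bond, C7-C3 drops to a single bond and C1-N2 drops from a triple to a double bond. C1 goes from two neighbours to three: N2, the ring carbon and C3. C3 has two hydrogens on both sides of the arrow and C7 has one, so no hydrogen moves. The methyl group and the nitrophenyl ring stand on C5 and C1 on both sides as well.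

Now the path, with its conventions. For the energies, the level is B3LYP-D3(BJ)/def2-SVP in the gas phase, the energies are given in electronic energy and a barrier is counted from the minimum at the reactant end of the path, unless something else is named. For the bonds, the bond orders are of Wiberg's kind, in the IAO basis.

Look at C1-C3 and its two ends, C1 and C3: 25% of the way along the stretch of the path in which the bonds change, the electronic energy at B3LYP-D3(BJ)/def2-SVP in the gas phase lies 9.9 kcal/mol above the minimum at the reactant end of the path; C1-C3 measures 2.53 Å (bond order 0.25). Where does the transition state lie? The transition state lies at 32% of the stretch of the path in which the bonds change. How far has the bond change come there? Judged by how far the bond change has come at the transition state, 24% (under 40% early, over 60% late), the transition state is early; the per cent of the stretch says where it lies on the way, which is another measure. The path has a single stage. How high is that transition state? The calculation gives a 10.1 kcal/mol barrier above the minimum at the reactant end of the path, in electronic energy at B3LYP-D3(BJ)/def2-SVP in the gas phase, and next to it stands an 8.3 kcal/mol barrier above the minimum at the reactant end of the path, in electronic energy at ωB97M-V/def2-TZVP//B3LYP-D3(BJ)/def2-SVP in the gas phase.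

At which point of the stretch is C1-C3 half changed? C1-C3 is half changed at 51% of the stretch of the path in which the bonds change. Back to the pair C1 and C3: 99% of the way along the stretch of the path in which the bonds change, the electronic energy at B3LYP-D3(BJ)/def2-SVP in the gas phase lies 31.8 kcal/mol below the minimum at the reactant end of the path; C1-C3 measures 1.66 Å (bond order 0.96). At 99% of that stretch the path is not yet at its end: the energy there lies 14.9 kcal/mol above the minimum at the product end of the path. The step has a reaction energy that comes to -46.7 kcal/mol between the minima at the two ends of the path, in electronic energy at B3LYP-D3(BJ)/def2-SVP in the gas phase. This step's reaction energy is better taken from ωB97M-V/def2-TZVP, which on the same geometries gives -54.3 kcal/mol.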